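`Fc1cccc([C:7]([CH:4]=[C:1]=[O:8])=[O:2])c1.FC(F)(F)[CH:9]=[O:10]`

The bonds to look for are O2-C9 and C1-O10, in the reaction `Fc1cccc([C:7]([CH:4]=[C:1]=[O:8])=[O:2])c1.FC(F)(F)[CH:9]=[O:10]>>Fc1cccc([C:7]2=[CH:4][C:1](=[O:8])[O:10][C@@H:9](C(F)(F)F)[O:2]2)c1`.

The step drawn here, read from left to right, is a [4+2] cycloaddition of an alpha-oxoketene with a carbonyl compound to a 1,3-dioxin-4-one.

What are the two molecules on the left? The first, `[O:8]=[C:1]=[CH:4][C:7](=[O:2])c1cccc(F)c1`, is a ketene: C1 is double-bonded to O8 and to C4, and C4 is joined to the ketone carbon C7, whose double bond goes to O2. A meta-fluorophenyl group sits on C7, and C4 bears one hydrogen. The second, `[O:10]=[CH:9]C(F)(F)F`, is trifluoroacetaldehyde: C9 is double-bonded to O10 and carries the trifluoromethyl group and one hydrogen.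

What stands on the right? One molecule, `O=C1C=C(c2cccc(F)c2)O[C@H](C(F)(F)F)O1`, with a new ring of six atoms.

Which bonds are new? Two bonds form. O2-C9 joins the ketone oxygen of the ketene to the aldehyde carbon, and C1-O10 joins the ketene's carbonyl carbon to the aldehyde oxygen.

Which bonds are gone? No bond breaks: every pair of atoms bonded on the left is still bonded on the right. Three double bonds are lost as double bonds: O2-C7 drops to a single bond, C9-O10 drops to a single bond, and C4-C1 drops to a single bond. C7-C4 rises to a double bond.

What do the reacting atoms carry on the right? C1 is now the carbonyl carbon of an ester group, with O10 as its ester oxygen. C9 is a stereocentre, drawn as one enantiomer.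

The class is one in which two molecules become one; energies, geometries and harmonic frequencies alike come from B3LYP-D3(BJ)/def2-SVP, gas phase; the two reaction energies told here are taken between the separate, relaxed molecules of the two sides, as the product side's energy less the reactant side's; 298.15 K, every species an ideal gas at 1 atm. For this step the calculation gives a reaction energy of -36.2 kcal/mol in electronic energy and of -16.4 kcal/mol in free energy: its correction is +19.8 kcal/mol. +16.1 kcal/mol is the entropy term by itself: two freely moving molecules have become one, which trades translation and rotation for vibration; the rest of the correction, +3.7 kcal/mol, is zero-point energy and thermal enthalpy. Across all classes, over 22,021 computed steps in which two molecules become one (none larger than 28 non-hydrogen atoms), the correction has a median of +18.1 kcal/mol, and four in five lie between +16.1 kcal/mol and +19.7 kcal/mol; for a similar step of a class not counted here: add 18.1 kcal/mol to its electronic reaction energy; margin 2.0 kcal/mol. That count is mostly of cycloadditions, though, and a whole class of any kind can lie outside its margin, often at about 15 kcal/mol. Narrowed to this class (473 counted steps) the median correction is +19.7 kcal/mol and four in five fall between +18.8 kcal/mol and +20.5 kcal/mol; this step's own correction lies inside that range. To estimate the reaction energy in free energy of a further step of this class, add 19.7 kcal/mol to its electronic reaction energy and allow 0.9 kcal/mol, as far as that range reaches from the median; neither margin says how accurate a reaction energy is at this level: each measures the spread of the correction. For this step the count of molecules alone leads to -18.1 kcal/mol, the calculation to -16.4 kcal/mol: a gap of 1.7 kcal/mol, inside the count's margin of 2.0 kcal/mol. Worked with the class's median, -36.2 kcal/mol plus 19.7 kcal/mol comes to -16.5 kcal/mol, 0.1 kcal/mol from the computed -16.4 kcal/mol, inside the class's margin of 0.9 kcal/mol; here the class's rule comes nearer.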